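Which groups sit on or next to the reacting atoms in `C/[N+:5]([CH2-:6])=[CH:2]\C#N.Br[C:7]#[CH:9]>>C[N:5]1[CH2:6][CH:9]=[C:7](Br)[C@@H:2]1C#N`?

The molecule on the left is `C/[N+:5]([CH2-:6])=[CH:2]\C#N`. Its central atom N5 carries a positive formal charge and holds three carbons: a methyl group, the methylene end C6 and the carbon C2. C6 carries the negative formal charge and two hydrogens. C2 is drawn with a double bond to N5, and it carries one hydrogen and the cyano group. So the cyano group sits directly on one reacting end, the other reacting end bears hydrogens alone, and the methyl group sits on the nitrogen between the two ends.

The second molecule is `Br[C:7]#[CH:9]`. Its two carbons are joined by a triple bond. C7 carries the bromine atom and C9 carries one hydrogen. Each reacting carbon of this molecule thus has one substituent, and the two substituents differ.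

As drawn, from left to right, this step is a 1,3-dipolar cycloaddition of an azomethine ylide to an alkyne.

Which atoms become joined? Two new bonds form. C2-C7 forms between the carbon with the cyano group and the carbon with the bromine atom. C6-C9 forms between the methylene end and the carbon with the hydrogen.

What does the product look like? It is `C[N:5]1[CH2:6][CH:9]=[C:7](Br)[C@@H:2]1C#N`, and it holds every atom of both starting molecules. Its ring has five members, running from N5 to C6, on to C9 and C7, then to C2 and back to N5. The bromine atom and the cyano group end up on neighbouring ring atoms, C7 and C2. The methyl group stays on N5, which carries no formal charge in the product, and C6 carries none either.

What has become of the triple bond? C7-C9 is drawn as a triple bond in the alkyne and as a double bond in the ring of the product, with the bromine atom on C7 and the hydrogen on C9. C2-N5 goes from a double bond to a single bond. C2 now holds N5, C7, the cyano group and one hydrogen, and it is drawn as a stereocentre.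

How far a bond has come means the share that it has made of its change in Wiberg bond order between the path's two ends; energies are electronic, at B3LYP-D3(BJ)/def2-SVP, in the gas phase, counted from the complex of the two partners. 4.7 kcal/mol up to the saddle point, -73.4 kcal/mol from end to end of the path. The saddle point has C2-C7 at 2.53 Å (bond order 0.18) and C6-C9 at 2.47 Å (bond order 0.21).

18%: so far, on the mean, the two forming bonds have come at the saddle point; over 123 steps of the class, computed alike, the median is 21%, and the middle eight tenths run from 15% to 23%: this step lies inside that span. Of these steps the half with a reaction energy of -67.2 kcal/mol or under has its saddle points at a median of 19%, the other half at 22%: in this class the bonds have come less far at the saddle points of the more downhill steps; this step is of the more downhill half. Beside two other classes computed alike, from the most downhill on, each with its median reaction energy and the median of how far the bonds have come at its saddle points: this step's class, 123 steps: -67.2 kcal/mol, 21%; a [3,3]-sigmatropic rearrangement of an allylic imidate to an amide (the Overman type), 90 steps: -19.1 kcal/mol, 45%; a [2+2] cycloreversion of a beta-lactone to a ketene and a carbonyl compound, 143 steps: +25.4 kcal/mol, 62%. Within 6 points of the median of this step's class: there lie eight of ten or more of its steps, and so much a next step of the class has to allow for; less far the more downhill that next step is.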